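`[CH2:8]=[NH+:1][CH2-:9].CO/[CH:3]=[CH:6]/C`

Start with the bonds C8-C6 and C9-C3, the two that have to be made in `[CH2:8]=[NH+:1][CH2-:9].CO/[CH:3]=[CH:6]/C>>CO[C@H:3]1[CH2:9][NH:1][CH2:8][C@@H:6]1C`. As drawn, from left to right, this step is a 1,3-dipolar cycloaddition of an azomethine ylide to an alkene. And what has to be broken? Nothing is cut outright: C8-N1 drops to a single bond, and C6-C3 drops to a single bond. What do you have at these atoms? The ylide is a chain of three atoms: C8 is a methylene end double-bonded to N1, N1 carries a hydrogen and the positive charge, and C9 is a methylene end with the negative charge. The alkene is drawn trans, with a methoxy group on C3 and a methyl group on C6. What is new in the product? You get a neutral five-membered ring, an amine with its hydrogen on N1, and stereocentres drawn at C3 and C6. The geometries come from B3LYP-D3(BJ)/def2-SVP; the barriers, electronic energies in the gas phase, count from the separated molecules. 2.1 kcal/mol at B3LYP-D3(BJ)/def2-SVP, 4.1 kcal/mol at ωB97M-V/def2-TZVP: this step's barrier moves by +2.0 kcal/mol between the two. The class's own record, 170 steps computed alike: a median move of +3.7 kcal/mol, eight of ten from +2.4 kcal/mol to +5.0 kcal/mol: this step lies under the lower end of that span. Take what B3LYP-D3(BJ)/def2-SVP gives for the barrier of a next step computed alike, add the class's median, and the result estimates the ωB97M-V/def2-TZVP barrier within an allowance of 1.3 kcal/mol: the sum lay that near in eight of ten or more of the steps counted. Left as it stands, this step's 2.1 kcal/mol at B3LYP-D3(BJ)/def2-SVP lies 2.0 kcal/mol from its barrier at ωB97M-V/def2-TZVP; the class's median added gives a sum of 5.8 kcal/mol, 1.7 kcal/mol away: outside the allowance. The 170 steps counted include this step.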